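We begin with what the forecaster had in front of it: the structures, the bonds that change, the level and the medium, and none of the calculation's numbers. Let us put the reaction on the board: `c1(n(-c2ccc(cc2)Cl)c([c:3](n1)[Cl:2])-c1c(cccc1F)F)CC.n1[n-:1]ccc1>>c1c(c(-c2[c:3](nc(n2-c2ccc(cc2)Cl)CC)-[n:1]2cccn2)c(cc1)F)F.[Cl-:2]`. The drawing shows an attack by an anion at an aromatic carbon that bears a halogen. We can read the drawing together. C3 belongs to the five-membered ring of the substrate, bears Cl2 and stands next to a ring nitrogen. N1 carries the formal negative charge of the pyrazolide. C3-N1 forms, C3-Cl2 breaks, and chloride is the second product.

The forecaster reasoned that this ring would be a poor acceptor of extra charge. It expected only the neighbouring ring nitrogen and the inductive pull of the two aryl groups to help at C3. It judged the pyrazolide to be a moderate nucleophile. The forecaster thought that contacts holding the two partners would be partly given up at the saddle point. It reasoned that disturbing the electron system of an unactivated ring would be costly. Both costs were expected to raise the barrier. In the gas phase, chloride was expected to be a much more stable anion than the pyrazolide. The forecaster concluded that the step should be clearly exergonic. It expected both changing bonds to be clearly altered at the saddle point. The carbon-chlorine bond should be clearly stretched. The forming C3-N1 bond should be well longer than its final length.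

Now we turn to the energies: barriers count from the two partners' complex, as gas-phase free energy (298 K and 1 atm, Grimme's treatment of low modes). Both geometries and energies were taken from the neural network potential OrbMol v2. The step as drawn has a reaction energy of -25.3 kcal/mol from one end of the path to the other, with the products together as one complex. For the climb, we write down a barrier that comes to 28.1 kcal/mol. The blind forecast of 26.0 kcal/mol for the barrier ended up 2.1 kcal/mol too low. The barrier is counted from one conformer and arrangement of the partners, and a lower one is not ruled out.

Next we look at the two bonds. Bond orders (Wiberg) and charges were taken from GFN2-xTB. The saddle point shows C3-N1 with a bond order of 0.50 in the transition state and C3-Cl2 with a bond order of 0.90. For the new bond, the product has C3-N1 of length 1.40 Å at the path's end. The saddle point has C3-N1 of length 1.86 Å at the saddle. The forecast of 1.85 Å for C3-N1 came out 0.01 Å too short. For the bond to chlorine, the reactant has C3-Cl2 of length 1.72 Å in the path's first minimum. The computed saddle point shows C3-Cl2 at 1.79 Å at the saddle point. The guess of 2.12 Å for C3-Cl2 came out 0.33 Å too long. The potential stands in for ωB97M-V with def2-TZVPD. To match DFT on steps of this kind, the energy of the saddle point was lowered by three tenths of a kcal/mol.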